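Let us start with what sits on the reacting atoms. On the diene `[CH2:6]=[CH:5][C:3](=[CH2:8])F` a fluorine stands on C3, which is bonded to C5 and to the methylene end C8, while C6 is the other methylene end. On the imine `CC/[CH:9]=[N:2]/C` an ethyl group stands on C9 and a methyl group on N2. We write the whole step on the board: `F[C:3]([CH:5]=[CH2:6])=[CH2:8].CC/[CH:9]=[N:2]/C>>CC[C@@H:9]1[CH2:6][CH:5]=[C:3](F)[CH2:8][N:2]1C`.

As drawn, from left to right, this step is a hetero-Diels-Alder reaction of a diene with a heterodienophile.

The new bonds are C6-C9 and C8-N2, and the product carries a six-membered ring. C5-C3 rises to a double bond, while C6-C5, C3-C8 and C9-N2 each drop to a single bond.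

From the structures one would expect this neutral imine to be a poor partner. The forecaster reasoned that the methyl group on nitrogen would activate nothing and that the fluorine would act mostly by induction. It thought the nitrogen lone pair would push the barrier up, and the diene should also pay for reaching its s-cis form. The forecaster concluded that these costs would add to the barrier. For the overall energy, the forecaster reasoned that two pi bonds would be traded for two sigma bonds in a comfortable ring. It expected the step to run downhill, and the stronger carbon-nitrogen pi bond should trim the gain.

Now for the energies. Unless something else is named, an energy here is an electronic energy at ωB97M-V/def2-TZVP on geometries from B3LYP-D3(BJ)/def2-SVP in the gas phase and a barrier is counted from the separated molecules. This step's numbers are for its endo transition state, which lies above the exo one.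

The calculation gives a 30.4 kcal/mol barrier at ωB97M-V/def2-TZVP//B3LYP-D3(BJ)/def2-SVP in the gas phase, in electronic energy, above the separated molecules. The blind forecast of 26.0 kcal/mol for the barrier in electronic energy above the separated molecules at ωB97M-V/def2-TZVP//B3LYP-D3(BJ)/def2-SVP in the gas phase came out 4.4 kcal/mol too low.

Let us climb the ladder of energy kinds. The next rung is a 32.3 kcal/mol barrier at ωB97M-V/def2-TZVP//B3LYP-D3(BJ)/def2-SVP in the gas phase, in electronic energy with zero-point energy, above the separated molecules. The rung above it is a 31.4 kcal/mol barrier at ωB97M-V/def2-TZVP//B3LYP-D3(BJ)/def2-SVP in the gas phase, in enthalpy, above the separated molecules. Then comes a 45.9 kcal/mol barrier at ωB97M-V/def2-TZVP//B3LYP-D3(BJ)/def2-SVP in the gas phase, in free energy (harmonic, 1 atm), above the separated molecules. Treating the low modes separately, we reach a 46.1 kcal/mol barrier at ωB97M-V/def2-TZVP//B3LYP-D3(BJ)/def2-SVP in the gas phase, in free energy (low modes after Grimme, 1 atm), above the separated molecules.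

The standard state of a free energy says at what pressure or concentration each species is taken, and for a dissolved species the reference is a fixed molar concentration. With that reference the harmonic treatment comes to a 44.0 kcal/mol barrier at ωB97M-V/def2-TZVP//B3LYP-D3(BJ)/def2-SVP in the gas phase, in free energy (harmonic, 1 M), above the separated molecules. The low-mode treatment comes to a 44.2 kcal/mol barrier at ωB97M-V/def2-TZVP//B3LYP-D3(BJ)/def2-SVP in the gas phase, in free energy (low modes after Grimme, 1 M), above the separated molecules.

From where do we count? Let us move the zero to the complex at the reactant end of the path, which gives a 30.5 kcal/mol barrier at ωB97M-V/def2-TZVP//B3LYP-D3(BJ)/def2-SVP in the gas phase, in electronic energy, above the complex of the two partners. On that same zero the low-mode treatment gives a 34.7 kcal/mol barrier at ωB97M-V/def2-TZVP//B3LYP-D3(BJ)/def2-SVP in the gas phase, in free energy (low modes after Grimme, 1 atm), above the complex of the two partners. The barrier in electronic energy at B3LYP-D3(BJ)/def2-SVP in the gas phase counted from the complex of the two partners and that counted from the separated molecules lie 0.6 kcal/mol apart, which counts as about the same. Keep basis-set superposition in mind: with a double-zeta basis, partners that sit close use each other's basis functions, so the complex and the saddle point both come out a few kcal/mol too low relative to the separated molecules.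

Where does the step lead? The two sides show a -31.7 kcal/mol reaction energy at ωB97M-V/def2-TZVP//B3LYP-D3(BJ)/def2-SVP in the gas phase, in electronic energy, between the separate, relaxed molecules of the two sides. The blind forecast of -31.0 kcal/mol for the reaction energy in electronic energy between the separate, relaxed molecules of the two sides at ωB97M-V/def2-TZVP//B3LYP-D3(BJ)/def2-SVP in the gas phase came out 0.7 kcal/mol too high, which counts as a hit. The path shows a -31.6 kcal/mol reaction energy at ωB97M-V/def2-TZVP//B3LYP-D3(BJ)/def2-SVP in the gas phase, in electronic energy, between the minima at the two ends of the path. The geometry level shows a -30.9 kcal/mol reaction energy at B3LYP-D3(BJ)/def2-SVP in the gas phase, in electronic energy, between the minima at the two ends of the path.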